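`C[S@:2]([CH2:4][C:7](C=O)=[CH2:9])=[O:8]>>C[S:2][O:8][CH2:9][C:7](C=O)=[CH2:4]`

`CC(C)(C)[C:7](=[CH2:9])[CH2:4][S@:2](C)=[O:8]>>CC(C)(C)[C:7]([CH2:9][O:8][S:2]C)=[CH2:4]`

The pair shown is made of two reactions of a single class: each time, from left to right as drawn, a [2,3]-sigmatropic rearrangement of an allylic sulfoxide or selenoxide (the Mislow-Evans type).

The formyl member and the tert-butyl member share the same labelled atoms: S2, O8, C4, C7 and C9, with a methyl group on S2. On the left-hand side of each stands an allylic sulfoxide: S2 is doubly bonded to O8 and singly bonded to C4, C4 is bonded to C7, and C7 is doubly bonded to C9, the terminal methylene carbon. On the right-hand side of each stands an open chain: S2 is singly bonded to O8, O8 to C9 and C9 to C7, while C7 is doubly bonded to C4, now the terminal methylene carbon. The right-hand side has a new bond, C9-O8, and the C4-S2 bond is gone. C7-C4 rises to a double bond. C9-C7 drops to a single bond, and so does S2-O8. The one group that is changed stands on C7: a formyl group in the formyl member, a tert-butyl group in the tert-butyl member. On each side of both reactions this group is bonded to C7, an atom whose bonds change, and is next to C4 and C9; S2 and O8 lie further off.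

Reaction energies are ranked with their signs, the more negative being the lower, and not ranked at 1.0 kcal/mol or less apart; what is compared throughout is the electronic reaction energy in the gas phase; either member's reaction energy is a difference between the reactant and the product, each at its lowest located minimum: right-hand side less left-hand side; structures are not part of the comparison: reactants and products are those optimised at B3LYP-D3(BJ)/def2-SVP for both levels.

At M06-2X/def2-TZVP the reaction energy of the formyl member is 1.6 kcal/mol and that of the tert-butyl member -0.5 kcal/mol: the tert-butyl member is lower in reaction energy by 2.1 kcal/mol.

The formyl member has a reaction energy of 3.5 kcal/mol at ωB97M-V/def2-TZVP, the tert-butyl member one of 1.7 kcal/mol; the two differ by 1.8 kcal/mol, with the tert-butyl member the lower.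

The difference, the tert-butyl member's reaction energy less the formyl member's, is what a formal exchange would cost or give: the tert-butyl member's reaction forwards together with the formyl member's backwards.

The shifts from M06-2X/def2-TZVP to ωB97M-V/def2-TZVP are +1.9 kcal/mol (the formyl member) and +2.2 kcal/mol (the tert-butyl member): the difference goes from -2.1 kcal/mol to -1.8 kcal/mol, a change of 0.3 kcal/mol.

In this class, where 155 pairs of 130 reactions are counted, by size, reaction energies shift by 1.7 kcal/mol in the median and differences change by 0.3 kcal/mol; eight in ten differences change by no more than 0.5 kcal/mol; for the 96 pairs that can be ranked at M06-2X/def2-TZVP, the ranking at ωB97M-V/def2-TZVP is the same in 83, reversed in none and too close to call in 13; the pairs counted for the class include this pair.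

If a pair is a new one of this class, the difference at ωB97M-V/def2-TZVP can be put equal to the one at M06-2X/def2-TZVP, a rule that is off by 0.5 kcal/mol or less eight times out of ten; the lower member stays the lower in 83 of 96 pairs that can be ranked; one reaction energy alone shifts by 1.7 kcal/mol in the median, at least double the 0.3 kcal/mol of a difference; the counts compare one setting with the other and give no verdict on either level.

The rule, applied to this pair, misses by 0.3 kcal/mol, within the 0.5 kcal/mol allowed; the ranking is the same both times: the tert-butyl member lies lower at M06-2X/def2-TZVP and at ωB97M-V/def2-TZVP.

How often such an estimate holds was counted on some computed cases of the class; for further cases it may hold less often.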